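The forecaster thought first of a ring contraction. It pictured a five-membered ring that would shrink to a three-membered one. I want to follow that thought, then check it item by item.

I start with the structures. The reactant is `C[c:9]1[o:2][c:3](=O)[nH][c:7]1C`. The product is `C[C:9](=[O:2])[C:7]1(C)N[C:3]1=O`. In the reactant C3 sits between O2 and the nitrogen. C3 also carries a carbonyl oxygen outside the ring. C7 and C9 are ring neighbours, each with a methyl group. In the product C3 is joined to C7 and still to the nitrogen. Those three atoms make the small ring. O2 ends as the oxygen of a ketone on C9. So C3-C7 forms. C3-O2 breaks. The reacting atoms O2, C3, C7 and C9 close a ring of four atoms at the saddle point. That is all I can read from the drawings.

Now the forecaster's reasoning. The forecaster reasoned that the reactant is a conjugated ring with a delocalized carbamate unit. It reasoned that the product would give up this conjugation for a small lactam ring. Although the nitrogen's lone pair can stabilize an electron-poor C3, the forecaster judged, probably mistakenly, that nothing on C3 would help it while it hangs between O2 and C7. From this it expected a very costly step, beyond ordinary thermal chemistry. The forecaster also assumed that the reaction would cost much energy overall, so the saddle point should look like the product. The breaking bond should then be largely gone and the new bond should be well advanced. The forecaster expected a short forming distance, and it expected the breaking distance to be somewhat longer than that.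

I take the geometry first. Where does the new bond stand at the saddle point? The calculation gives C3-C7 measuring 2.07 Å at the transition state. On this length: the forecast of 1.90 Å for C3-C7 came out 0.17 Å too short. For scale, the calculation gives C3-C7 measuring 1.50 Å at the product end of the path.

Next the bond that goes. I need its starting value. The calculation gives C3-O2 measuring 1.38 Å at the reactant end of the path. Then, at the top of the path, it gives C3-O2 measuring 2.28 Å at the transition state. On this length: the forecast of 1.98 Å for C3-O2 came out 0.30 Å too short.

What moves at the top? The calculation finds a single imaginary frequency of 297i cm-1. Within that mode, C3-O2 makes up 74% of the stretching of the two forming and breaking bonds in the imaginary mode. I commit to that and go on.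

Now the height. One convention before any energy: unless something else is named, an energy here is an electronic energy at ωB97M-V/def2-TZVP on geometries from B3LYP-D3(BJ)/def2-SVP in the gas phase, and a barrier is counted from the minimum at the reactant end of the path. The calculation gives a reaction energy in electronic energy between the minima at the two ends of the path at ωB97M-V/def2-TZVP//B3LYP-D3(BJ)/def2-SVP in the gas phase that comes to 40.5 kcal/mol. The climb itself comes out as a barrier in electronic energy above the minimum at the reactant end of the path at ωB97M-V/def2-TZVP//B3LYP-D3(BJ)/def2-SVP in the gas phase that comes to 66.1 kcal/mol. On the barrier: the blind forecast of 72.0 kcal/mol for the barrier in electronic energy above the minimum at the reactant end of the path at ωB97M-V/def2-TZVP//B3LYP-D3(BJ)/def2-SVP in the gas phase came out 5.9 kcal/mol too high.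

The remaining question is how far the bonds have come at the top. I need bond orders for that. A word on what they mean: the charges are IAO charges and the bond orders are of Wiberg's kind, in the IAO basis, at B3LYP-D3(BJ)/def2-SVP. The calculation gives a bond order of 0.15 for C3-O2 at the transition state and a bond order of 0.22 for C3-C7. As progress, C3-O2 has covered 87% of the way to its product bond order. By the same count, C3-C7 has covered 25% of the way to its product bond order. As for the sequence, along the path C3-O2 changes before C3-C7. The two flanking bonds can be read too, with a bond order of 1.51 for C9-O2 at the transition state and a bond order of 1.30 for C9-C7. The oxygen that is set free interests me as well. The calculation puts -0.31 e on O2 at the reactant end of the path and -0.54 e on O2 at the transition state.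

I now take both bonds at once. The calculation says that on average the two forming and breaking bonds stand at 56% of their change in bond order. On the place of the saddle point along the path: the blind forecast that the transition state would be late does not hold: the transition state is central.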